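I read a scheme like this one group at a time: `c1coc([C:10]2=[CH:13][CH2:5][CH2:11][CH:7]=[CH:3]2)c1.N#C/[CH:12]=[CH:6]\C#N>>c1coc(-[c:10]2[cH:3][cH:7][cH:11][cH:5][cH:13]2)c1.N#C[CH2:12][CH2:6]C#N`. On the left stands a six-membered ring, `[CH:7]1=[CH:3][C:10](c2ccco2)=[CH:13][CH2:5][CH2:11]1`, with its two double bonds at C10-C13 and C7-C3. A furan ring sits on C10. C10 is joined to C13, and C13 is the neighbour of C5. On the other side of the ring, C3 and C7 carry hydrogen and nothing else. C5 and C11 are neighbours, and each holds two hydrogens. Of these, H5 on C5 and H11 on C11 are the ones that move. The partner, `N#C/[CH:12]=[CH:6]\C#N`, has a cyano group on C12 and another on C6, and those two carbons share a double bond.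

From the two sides of the drawing, H5-C5 and C11-H11 break, while H5-C12 and H11-C6 form. C12-C6 drops to a single bond. The six-membered ring comes out as a benzene ring bearing the furan, and the partner comes out as `N#CCCC#N`. The step drawn here, read from left to right, is a transfer of two hydrogens from a dihydroarene to an alkene, drawn as one step.

The saddle point and the minima on both sides were optimised at B3LYP-D3(BJ)/def2-SVP in the gas phase. Every other level here is a single point on those structures. How high is the barrier for this transfer of two hydrogens? What does the dispersion term do to it? How far does a change of basis set shift it?

Energies are given in electronic energy at B3LYP-D3(BJ)/def2-SVP in the gas phase, unless something else is named, and a barrier is counted from the separated molecules. At the level of the optimisation, the step has a barrier in electronic energy above the separated molecules at B3LYP-D3(BJ)/def2-SVP in the gas phase that comes to 17.7 kcal/mol. For the whole step, the calculation finds a reaction energy in electronic energy between the separate, relaxed molecules of the two sides at B3LYP-D3(BJ)/def2-SVP in the gas phase that comes to -38.6 kcal/mol.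

Now take away the dispersion term and keep the basis set. The saddle point then comes out with a barrier in electronic energy above the separated molecules at B3LYP/def2-SVP//B3LYP-D3(BJ)/def2-SVP in the gas phase that comes to 27.2 kcal/mol. Between the two sides of the step lies a reaction energy in electronic energy between the separate, relaxed molecules of the two sides at B3LYP/def2-SVP//B3LYP-D3(BJ)/def2-SVP in the gas phase that comes to -38.9 kcal/mol. Set against each other, at B3LYP-D3(BJ)/def2-SVP, in electronic energy, the D3(BJ) dispersion term lowers the barrier, counted from the separated molecules, by 9.5 kcal/mol.

Next, put the dispersion term back and change the basis set. This single point gives a barrier in electronic energy above the separated molecules at B3LYP-D3(BJ)/6-31G(d)//B3LYP-D3(BJ)/def2-SVP in the gas phase that comes to 19.5 kcal/mol. The two sides of the step are then separated by a reaction energy in electronic energy between the separate, relaxed molecules of the two sides at B3LYP-D3(BJ)/6-31G(d)//B3LYP-D3(BJ)/def2-SVP in the gas phase that comes to -38.4 kcal/mol. As for the change of basis set, going from B3LYP-D3(BJ)/def2-SVP to B3LYP-D3(BJ)/6-31G(d)//B3LYP-D3(BJ)/def2-SVP, in electronic energy in the gas phase, raises the barrier, counted from the separated molecules, by 1.8 kcal/mol. Outside that comparison, ωB97M-V/def2-TZVP, which benchmarks usually find more accurate, gives this step a barrier of 30.1 kcal/mol on the same geometries.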